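`C[N:3]([CH3:2])[CH2:1][C:6](N)=O`

Five atoms make up the ring of reacting atoms at the saddle point of this step, and you can trace them on the drawing as C1, N3, C2, H2 and C6: `C[N:3]([CH3:2])[CH2:1][C:6](N)=O>>C[N+:3](=[CH2:2])[CH2-:1].N[CH:6]=O`. The bonds that change in this step: a carbon-hydrogen bond forms, a carbon-carbon bond breaks, a carbon-hydrogen bond breaks and a carbon-nitrogen single bond becomes a double bond; the members of its class, steps that start from one molecule, drawn from two public data sets and recomputed here, share this pattern. In the steps of one class the same bonds change and the same ones share an atom; the members have at most 10 non-hydrogen atoms.

What do you start from? A single molecule, the amide `C[N:3]([CH3:2])[CH2:1][C:6](N)=O`. N3 is a tertiary amine nitrogen with three carbon neighbours: an unlabelled methyl group, the methyl carbon C2 and the methylene carbon C1. C1 links N3 to C6, the carbonyl carbon of a primary amide group, and C6 bears an oxygen and an amino group. H2 is one of the three hydrogens on C2. Which bonds break? C1-C6 breaks, which parts the amide carbon from the amine, and C2-H2 breaks as well. Which bond forms? C6-H2 is the new bond, and it gives formamide, `N[CH:6]=O`, in which C6 bears the former H2, the oxygen and the amino group. What is the other product? It is the azomethine ylide `[CH2:2]=[N+:3]([CH2-:1])C`. C2-N3 rises to a double bond, with two hydrogens on C2. N3 carries a formal positive charge, and C1, a methylene end, carries a formal negative charge.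

In this class one molecule passes through the saddle point; level, geometries and harmonic frequencies: B3LYP-D3(BJ)/def2-SVP; an ideal gas, 298.15 K, 1 atm; barriers count from the minimum at the reactant end of the path. To the electronic barrier are added the changes in zero-point energy and thermal enthalpy and the entropy term, which is minus the temperature times the change in entropy. In free energy the barrier of this step reads 63.3 kcal/mol, in electronic energy 66.2 kcal/mol: they differ by the correction, -2.9 kcal/mol. 69 steps counted for the class: a median correction of -6.3 kcal/mol, four in five between -7.3 kcal/mol and -4.1 kcal/mol; this step's correction lies over that range. Taking 6.3 kcal/mol off the electronic barrier of each of these steps gave the one in free energy to within 2.2 kcal/mol in at least four cases in five: the margin to keep. Here: 66.2 kcal/mol less 6.3 kcal/mol leaves 59.9 kcal/mol, against 63.3 kcal/mol computed: 3.4 kcal/mol apart, outside the margin.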